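On seeing `[CH2:2]=[CH:7]O/[N:1]=[C:4](\C)N` set beside `C[C:4]1(N)[CH2:2][CH:7]2O[N:1]21`, the forecaster thought of a thermal closure of two double bonds onto each other. The drawn structures say what has to happen. C4 carries a methyl group and an amino group and is doubly bonded to N1. N1 is joined through the oxygen atom to C7, and C7 is doubly bonded to the methylene carbon C2. In the product the new bond C4-C2 closes a four-membered ring, and the new bond C7-N1 closes a three-membered ring that contains the oxygen atom. Both double bonds of the chain are drawn single in the product.

The forecaster reasoned that such a closure is electronically disfavoured and that the barrier should therefore be high. It reasoned that the substituents on C4 and the oxygen atom on C7 could steady the developing character at these two carbons, but that this would not make up for two lost pi bonds and the tight bicyclic frame. The forecaster concluded that the reaction should cost energy, so that the transition state would sit late. For the geometry, the forecaster argued that the bridging oxygen atom would keep N1 and C7 near each other, so that their distance should already be short at the saddle point. The vinyl end was expected to have to swing round to reach C4, and that distance was expected to be the longer of the two.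

In the calculation the path runs in one stage, and the reacting atoms form a ring of four atoms at the saddle point, which has a single imaginary frequency of 1084i cm-1. The optimised saddle point has C4-C2 measuring 2.28 Å at the transition state. For this carbon-carbon contact, the forecast of 2.10 Å for C4-C2 is 0.18 Å shorter than the calculated value. The closure of the small ring comes with C7-N1 measuring 1.75 Å. The forecast of 1.92 Å for C7-N1 is 0.17 Å longer than the calculated value. At the other end of the path the same two bonds are found as C4-C2 measuring 1.57 Å at the product end of the path and C7-N1 measuring 1.46 Å.

How far have the bonds come at the saddle point? A convention is needed here: by bond order is meant the Wiberg bond order in the IAO basis, by charge the IAO charge, at B3LYP-D3(BJ)/def2-SVP. By this count C4-C2 has covered 27% of the way to its product bond order at the transition state, and C7-N1 has covered 47% of the way to its product bond order. Over both, the two forming bonds have made 37% of their change in bond order on average. The two former double bonds show a bond order of 1.26 for C7-C2 and a bond order of 1.07 for C4-N1. As to where the saddle point lies along the path, the blind forecast that the transition state would be late does not hold: the saddle point is early.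

The energies remain, and for them energies are given in electronic energy at ωB97M-V/def2-TZVP//B3LYP-D3(BJ)/def2-SVP in the gas phase, unless something else is named, and a barrier is counted from the minimum at the reactant end of the path. Between the open chain and the bicycle the calculation finds a 21.8 kcal/mol reaction energy in electronic energy between the minima at the two ends of the path at ωB97M-V/def2-TZVP//B3LYP-D3(BJ)/def2-SVP in the gas phase. The climb to the saddle point comes out as a barrier of 75.7 kcal/mol in electronic energy above the minimum at the reactant end of the path at ωB97M-V/def2-TZVP//B3LYP-D3(BJ)/def2-SVP in the gas phase. Against this number, the blind forecast of 55.0 kcal/mol for the barrier in electronic energy above the minimum at the reactant end of the path at ωB97M-V/def2-TZVP//B3LYP-D3(BJ)/def2-SVP in the gas phase lies 20.7 kcal/mol under the calculated value.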